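`COc1ccc([C:1](=[O:8])[CH:5]=[C:3]=[O:9])cc1.C[CH:7]=[O:10]>>COc1ccc([C:1]2=[CH:5][C:3](=[O:9])[O:10][C@H:7](C)[O:8]2)cc1`

`COc1ccc([C:1](=[O:8])[CH:5]=[C:3]=[O:9])cc1.[CH2:7]=[O:10]>>COc1ccc([C:1]2=[CH:5][C:3](=[O:9])[O:10][CH2:7][O:8]2)cc1`

The two reactions shown share their class: either one, taken from left to right as drawn, is a [4+2] cycloaddition of an alpha-oxoketene with a carbonyl compound to a 1,3-dioxin-4-one.

Both reactions start from the same alpha-oxoketene: C1 carries the para-methoxyphenyl group and is double-bonded to O8, and a single bond joins it to C5, which is double-bonded to C3, itself double-bonded to O9. The other molecule on the left-hand side of each reaction is a carbonyl compound with the double bond C7-O10: acetaldehyde in the methyl member, formaldehyde in the hydrogen member. The right-hand side of each reaction holds one molecule, which contains a new six-membered ring of four carbon atoms and two oxygen atoms. Its members, read round the ring, are C1, C5, C3, O10, C7 and O8. Two bonds are new in both reactions: O8-C7 and C3-O10. No single bond of the left-hand side is gone. O8-C1 drops to a single bond, C5-C3 drops to a single bond and C7-O10 drops to a single bond, while C1-C5 rises to a double bond. The one group that is changed stands on C7, an atom with two of these bond changes. In the methyl member, C7 carries a methyl group and a hydrogen atom on the left-hand side; on the right-hand side it carries the same two, now as the ring carbon between O8 and O10, drawn with a defined configuration. In the hydrogen member, the place of that methyl group is taken by a second hydrogen atom, on both sides.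

Reactants and products keep their gas-phase structures, and the solvent model is applied to these in a single-point calculation; reaction energies are ranked with their signs, the more negative being the lower, and not ranked at 1.0 kcal/mol or less apart; a reaction energy is, for both members, the difference between the separate, relaxed molecules of the two sides, left-hand side subtracted from right-hand side; only the medium changes; the reaction energies stay electronic and at B3LYP-D3(BJ)/def2-SVP. The reaction energies in the gas phase are -34.5 kcal/mol (the methyl member) and -36.9 kcal/mol (the hydrogen member); the difference comes to 2.4 kcal/mol, and the lower value belongs to the hydrogen member. The methyl member has a reaction energy of -32.8 kcal/mol in a conductor-like polarizable continuum model of acetonitrile, the hydrogen member one of -36.0 kcal/mol; the difference comes to 3.2 kcal/mol, and the lower value belongs to the hydrogen member. The difference, the hydrogen member's reaction energy less the methyl member's, is itself a reaction energy: that of a formal exchange, the hydrogen member's reaction run forwards and the methyl member's run backwards. From the gas phase to the conductor-like model of acetonitrile, +1.7 kcal/mol is the shift of the methyl member's reaction energy and +0.9 kcal/mol that of the hydrogen member's; with its sign, the difference is -2.4 kcal/mol before and -3.2 kcal/mol after the change, 0.8 kcal/mol apart. For this class the count runs over 824 pairs, which draw on 468 reactions: signs aside, the median is 1.7 kcal/mol for a reaction energy's shift and 0.5 kcal/mol for a difference's change, and 1.1 kcal/mol bounds the change in eight pairs out of ten; 551 pairs can be ranked in the gas phase, and in the conductor-like model of acetonitrile the ranking is unchanged in 502, reversed in 1 and lost, as too close, in 48; this pair was itself counted. If a further pair from the class is to be judged, no correction is applied: the difference in the gas phase is taken over in the conductor-like model of acetonitrile, and eight times out of ten that misses by 1.1 kcal/mol or less; the lower member stays the lower in 502 of 551 pairs that can be ranked; the 0.5 kcal/mol of a difference compares with 1.7 kcal/mol for a reaction energy on its own: at least double; the accuracy of the continuum model is not what these counts test. Held against that rule, this pair's difference changes by 0.8 kcal/mol, within the rule's 1.1 kcal/mol; the hydrogen member stays the lower member, in the gas phase and in the conductor-like model of acetonitrile.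

How often such an estimate holds was counted on some computed cases of the class; for further cases it may hold less often.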